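Single change: the methylene of the alkyne partner carries a trifluoromethyl group in one member, `C#CCC(F)(F)F`, and a trifluoromethoxy group in the other, `C#CCOC(F)(F)F`, which amounts to one oxygen slipped in between the methylene and the trifluoromethyl carbon. The other partner stays `CC(=O)/C(C)=[S+]/[O-]` in both. With labels, the trifluoromethyl member is drawn as `CC(=O)/[C:8](C)=[S+:6]/[O-:7].FC(F)(F)C[C:4]#[CH:2]>>CC(=O)[C@:8]1(C)[S:6][O:7][CH:2]=[C:4]1CC(F)(F)F` and the trifluoromethoxy member as `CC(=O)/[C:8](C)=[S+:6]/[O-:7].FC(F)(F)OC[C:4]#[CH:2]>>CC(=O)[C@@:8]1(C)[S:6][O:7][CH:2]=[C:4]1COC(F)(F)F`.

Reading the drawings: two bonds form, C8-C4 and O7-C2, and a ring of five atoms closes through C8, S6, O7, C2 and C4. C8-S6 drops to a single bond, and the triple bond C4-C2 ends as the ring's double bond. Now where the change sits. C4 takes on a new bond, the methylene hangs on C4, and the inserted oxygen is bonded to that methylene. That puts the change on no atom that gets a new bond and next to none of them: it lies one atom out, past the methylene.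

Open points for later me. Does a change out there reach the barrier at all? In which direction, and by how much? How do C8-C4 and O7-C2 look at each transition state? Where does each member end up?

Convention for these notes: unless the sentence names something else, read every energy as electronic energy at ωB97M-V/def2-TZVP on geometries from B3LYP-D3(BJ)/def2-SVP in the gas phase and every barrier as measured from the separated molecules. On the barrier, from the trifluoromethyl member to the trifluoromethoxy member the barrier in electronic energy above the separated molecules at ωB97M-V/def2-TZVP//B3LYP-D3(BJ)/def2-SVP in the gas phase goes down by 1.1 kcal/mol, from 24.4 kcal/mol to 23.3 kcal/mol.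

Now the transition states. In each member the reacting atoms form a ring of five atoms, s-trans at the carbonyl group on C8. For how far each bond has come, the bond orders are of Wiberg's kind, in the IAO basis, at B3LYP-D3(BJ)/def2-SVP. The methylene stands on C4. The next bond to ask about is C8-C4, then O7-C2. At the transition state of the trifluoromethyl member, O7-C2 and C8-C4 are about equally far along. Turning to the other group, at the transition state of the trifluoromethoxy member, O7-C2 and C8-C4 are about equally far along. Side by side, the two members are about the same in the C8-C4 distance, the O7-C2 distance, the share of its change in bond order that C8-C4 has made and the share of its change in bond order that O7-C2 has made, all at the transition state. As for the place on the path, the transition state is early in both members.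

And the end of the step? In the calculation, the reaction energy in electronic energy between the separate, relaxed molecules of the two sides at ωB97M-V/def2-TZVP//B3LYP-D3(BJ)/def2-SVP in the gas phase for the trifluoromethoxy member, -51.6 kcal/mol, is lower than that for the trifluoromethyl member, -49.2 kcal/mol.

Back to the barriers once more: the barrier in electronic energy above the separated molecules at B3LYP-D3(BJ)/def2-SVP in the gas phase for the trifluoromethyl member, 12.9 kcal/mol, and that for the trifluoromethoxy member, 12.9 kcal/mol, are about the same.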